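`Brc1ccc(C[S@@H+:1][SiH2-:6])cc1`

How does the hydrogen on sulfur get across to silicon in this adduct, and how high is the climb on the way?

Let us begin with the drawing and read off what sits where. S1 carries three bonds: one to H1, one to Si6 and one to the methylene carbon of a benzyl group, whose six-membered ring bears a bromine atom para to that methylene. S1 also carries a formal positive charge. Si6 carries a formal negative charge and has two hydrogens of its own, apart from its bond to S1. The two charges cancel, so the adduct is neutral as drawn. Here is the whole step, with the reacting atoms labelled: `Brc1ccc(C[S@@H+:1][SiH2-:6])cc1>>Brc1ccc(C[S:1][SiH3:6])cc1`.

As drawn, from left to right, this step is a shift of a hydrogen from sulfur to silicon in the Lewis adduct of a silylene with a single thiol molecule, the second half of the insertion into the S-H bond, computed in the gas phase.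

Compare the two sides and you can see what has to happen. Si6-H1 forms and S1-H1 breaks. S1 and Si6 are bonded to each other in both drawings, so H1 moves between two neighbouring atoms. On the right, Si6 holds three hydrogens, S1 holds two bonds, and neither atom carries a formal charge. The ring, the bromine and the methylene link are drawn alike on both sides.

Now we can follow the path, and for that we need two conventions. The setting, unless another is named: electronic energy, B3LYP-D3(BJ)/def2-SVP, the gas phase, with a barrier measured from the minimum at the reactant end of the path. Bond orders are Wiberg bond orders in the IAO basis. The path runs in one stage.

Look at Si6-H1 and S1-H1 in the stretch where they change: 28% into the stretch of the path in which the bonds change, the electronic energy at B3LYP-D3(BJ)/def2-SVP in the gas phase stands at 12.7 kcal/mol above the minimum at the reactant end of the path; Si6-H1 is 1.98 Å long (bond order 0.19), S1-H1 is 1.41 Å long (0.78).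

Where does the transition state lie? The transition state comes at 58% of the stretch of the path in which the bonds change. And how high does it stand? The calculation gives a barrier of 14.7 kcal/mol at B3LYP-D3(BJ)/def2-SVP in the gas phase, in electronic energy, above the minimum at the reactant end of the path, with a barrier of 18.5 kcal/mol at ωB97M-V/def2-TZVP//B3LYP-D3(BJ)/def2-SVP in the gas phase, in electronic energy, above the minimum at the reactant end of the path beside it. How far have the two changing bonds come at that point? At the transition state the two forming and breaking bonds stand, on average, at 54% of their change in bond order; under 40% counts as early and over 60% as late, so it is central; the per cent of the stretch measures something else, the place on the way.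

Return now to Si6-H1 and S1-H1 beyond the transition state: 79% into the stretch of the path in which the bonds change, the electronic energy at B3LYP-D3(BJ)/def2-SVP in the gas phase stands at 12.5 kcal/mol above the minimum at the reactant end of the path; Si6-H1 is 1.55 Å long (bond order 0.74), S1-H1 is 1.82 Å long (0.23).

The path goes on beyond the point at 79% of that stretch: the energy there is still 57.4 kcal/mol above the minimum at the product end of the path. The step has a -44.9 kcal/mol reaction energy at B3LYP-D3(BJ)/def2-SVP in the gas phase, in electronic energy, between the minima at the two ends of the path.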